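`COc1cc[n:1]cc1.C1CC1[C:8](=[O:7])[O:4][OH:9]`

The bonds to be made, N1-O9 and H9-O7, and the bonds to be broken, O9-H9 and O9-O4, are those of the reaction `COc1cc[n:1]cc1.C1CC1[C:8](=[O:7])[O:4][OH:9]>>COc1cc[n+:1]([O-:9])cc1.C1CC1[C:8]([OH:7])=[O:4]`. As drawn, from left to right, this step is an oxidation of a pyridine at nitrogen to its N-oxide by a peracid. The pyridine, `COc1cc[n:1]cc1`, is a six-membered ring of five carbons and one nitrogen, with a methoxy group on the carbon across the ring from the nitrogen. N1 is bonded to its two ring carbons and bears no formal charge. The peracid, `C1CC1[C:8](=[O:7])[O:4][OH:9]`, carries a cyclopropyl group, a three-membered carbon ring, on its carbonyl carbon. C8 bears that group, the doubly bonded O7 and the singly bonded O4; O4 is joined to O9, and O9 carries H9. O9 is the atom transferred to the pyridine: the O9-O4 bond breaks, and the N1-O9 bond forms. The O9-H9 bond breaks as well, and the former H9 is bonded to O7 through the new H9-O7 bond. C8-O7 drops to a single bond, and O4-C8 rises to a double bond. In the product `COc1cc[n+:1]([O-:9])cc1`, N1 bears a formal positive charge and O9 a formal negative charge; in the carboxylic acid `[O:4]=[C:8]([OH:7])C1CC1`, O7 and H9 make up the hydroxyl group, and O4 is the carbonyl oxygen. The geometries come from B3LYP-D3(BJ)/def2-SVP; the barriers, electronic energies in the gas phase, count from the separated molecules. 25.5 kcal/mol at M06-2X/def2-TZVP, 21.6 kcal/mol at ωB97M-V/def2-TZVP: this step's barrier moves by -3.9 kcal/mol between the two. In its class the 58 steps computed alike have a median move of -3.8 kcal/mol; eight of ten of those steps lie between -4.0 kcal/mol and -3.6 kcal/mol: this step lies inside that span. Take what M06-2X/def2-TZVP gives for the barrier of a next step computed alike, add the class's median, and the result estimates the ωB97M-V/def2-TZVP barrier within an allowance of 0.2 kcal/mol: for eight of ten or more of the counted steps the allowance was enough. Before anything is added, this step's two barriers stand 3.9 kcal/mol apart; the median puts the sum at 21.7 kcal/mol, a distance of 0.1 kcal/mol: within the allowance. This step does not belong to the 58 steps counted.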